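`C[N+:3]([CH-:4][C:7](F)=[CH2:8])=[CH2:2]>>C[N:3]1[CH:4]=[C:7](F)[CH2:8][CH2:2]1`

`C[N+:3]([CH-:4][C:7](Cl)=[CH2:8])=[CH2:2]>>C[N:3]1[CH:4]=[C:7](Cl)[CH2:8][CH2:2]1`

Each of the two reactions drawn here, read from left to right, is a 1,5-electrocyclisation of a C-vinyl azomethine ylide.

Same in both: the chain and what happens to it. Each reactant is an open-chain ylide: N3 carries a methyl group and the formal plus charge, has a double bond to the methylene carbon C2 and a single bond to C4, which carries the formal minus charge. C4 is bonded to C7, and C7 has a double bond to the methylene carbon C8. In both members C2-C8 forms, and that new bond closes the ring. N3-C2 drops to a single bond, C7-C8 drops to a single bond, and C4-C7 rises to a double bond. No bond breaks outright. The one changed group sits on C7: fluorine in the fluoro member, chlorine in the chloro member. C7 is no end of the new bond; it stands right next to C8, which is. Each product is a neutral five-membered ring with one nitrogen, carrying the methyl group, and one carbon-carbon double bond, which bears the halogen.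

Gaps of 1.0 kcal/mol or less are left uncalled; both kinds of energy are computed on one set of geometries, optimised at B3LYP-D3(BJ)/def2-SVP, with the harmonic frequencies from there; the numbers compared are barriers at B3LYP-D3(BJ)/def2-SVP in the gas phase; both members' barriers are counted from the reactant at its lowest located minimum; a zero-point-corrected energy holds the electronic energy and the zero-point energy of the harmonic vibrations. The barriers in electronic energy are 12.8 kcal/mol for the fluoro member and 10.6 kcal/mol for the chloro member: the two lie 2.2 kcal/mol apart, and the chloro member has the lower barrier. The fluoro member comes to a barrier of 12.7 kcal/mol in the zero-point-corrected energy, the chloro member to one of 10.4 kcal/mol, a gap of 2.3 kcal/mol with the chloro member as the lower. From electronic energy to the zero-point-corrected energy the fluoro member's barrier moves by -0.1 kcal/mol and the chloro member's by -0.2 kcal/mol; the gap, the chloro member's barrier less the fluoro member's, goes from -2.2 kcal/mol to -2.3 kcal/mol: a move of 0.1 kcal/mol. Taking the counted pairs of the class together, 123 pairs of 79 reactions, the sizes of the moves have these medians: 0.2 kcal/mol for a barrier, 0.1 kcal/mol for a gap; for eight of ten gaps the move is 0.3 kcal/mol or less; where the gap is called in electronic energy, in 61 pairs, the order holds in the zero-point-corrected energy in 61, turns in none and is too close to call in none; the count takes in this pair too. Should a further pair of this class come up, the gap in electronic energy stands for the gap in the zero-point-corrected energy, give or take 0.3 kcal/mol in eight cases of ten; the barriers themselves move at least twice as far: 0.2 kcal/mol in the median against 0.1 kcal/mol; these numbers leave aside how near the harmonic treatment comes to the truth. With 0.1 kcal/mol, the move of this pair's gap lies within the allowance of 0.3 kcal/mol; the order of the two holds, with the chloro member the lower in electronic energy as in the zero-point-corrected energy.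

How often such an estimate holds was counted on some computed cases of the class; for further cases it may hold less often.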